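The acetoxy member: `CC(=O)O/[CH:6]=[CH:4]/[O:3][CH2:5][C:7]#[CH:9]>>CC(=O)O[C@H:6]([CH:9]=[C:7]=[CH2:5])[CH:4]=[O:3]`. The ethoxycarbonyl member: `CCOC(=O)/[CH:6]=[CH:4]/[O:3][CH2:5][C:7]#[CH:9]>>CCOC(=O)[C@H:6]([CH:9]=[C:7]=[CH2:5])[CH:4]=[O:3]`. One class holds both reactions shown: taken from left to right as drawn, either one is a propargyl Claisen-type [3,3]-sigmatropic rearrangement to an allene.

The single change between the two structures is the group on C6: an acetoxy group, bonded through its ester oxygen, in the acetoxy member, and an ethoxycarbonyl group, bonded through its carbonyl carbon, in the ethoxycarbonyl member. On the left-hand side of each reaction stands an open-chain ether: O3 links the alkene carbon C4 to the methylene carbon C5, and C5 carries the alkyne C7 and C9, with C9 at its terminal end. On the right-hand side stands an aldehyde carrying an allene: C4 is the aldehyde carbon, C6 is bonded to it, and C5, C7 and C9 are the three allene carbons, with C5 as the methylene end. The bond changes are common to both reactions. C6-C9 forms, and O3-C5 breaks. C4-O3 rises to a double bond, and C6-C4 drops to a single bond. C5-C7 rises to a double bond, and C7-C9 goes from a triple bond to a double bond. The changed group sits on C6 on each side, directly on an atom whose bonds change: an alkene carbon on the left-hand side, and on the right-hand side a stereocentre that bears the group, C4 and C9.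

For both members the reaction energy is taken between the reactant and the product, each at its lowest located minimum, right-hand side less left-hand side; the four numbers rest on the structures optimised in the gas phase; a difference of 1.0 kcal/mol or less is too close to call; above that, the lower reaction energy is the more negative or less positive one; what is compared throughout is the electronic reaction energy at B3LYP-D3(BJ)/def2-SVP. In the gas phase the reaction energy of the acetoxy member is -25.3 kcal/mol and that of the ethoxycarbonyl member -15.9 kcal/mol; the acetoxy member's reaction energy is the lower of the two, by 9.4 kcal/mol. For the reaction energy in a conductor-like polarizable continuum model of acetonitrile the calculation returns -25.3 kcal/mol for the acetoxy member and -15.3 kcal/mol for the ethoxycarbonyl member; the acetoxy member's reaction energy is the lower of the two, by 10.0 kcal/mol. The difference, the ethoxycarbonyl member's reaction energy less the acetoxy member's, is what a formal exchange would cost or give: the ethoxycarbonyl member's reaction forwards together with the acetoxy member's backwards. The acetoxy member's reaction energy shifts by 0.0 kcal/mol between the gas phase and the conductor-like model of acetonitrile; the ethoxycarbonyl member's shifts by +0.6 kcal/mol: the difference goes from +9.4 kcal/mol to +10.0 kcal/mol, a change of 0.6 kcal/mol. From 55 reactions of this class 80 pairs were formed and counted: this change of medium shifts a reaction energy by 0.6 kcal/mol and the difference within a pair by 0.5 kcal/mol, median sizes; in eight pairs out of ten the difference changes by at most 0.8 kcal/mol; 70 pairs can be ranked in the gas phase, and in the conductor-like model of acetonitrile the ranking is unchanged in 65, reversed in none and lost, as too close, in 5; this pair was itself counted for the class. In the case of one more pair from this class, the difference in the gas phase serves as the estimate in the conductor-like model of acetonitrile, to within 0.8 kcal/mol eight times out of ten; in 65 of the 70 ranked pairs the lower member stays the same; one reaction energy alone shifts by 0.6 kcal/mol in the median, more than the 0.5 kcal/mol of a difference but short of double; the accuracy of the continuum model is not what these counts test. Carried over unchanged, this pair's difference would be off by 0.6 kcal/mol, within the 0.8 kcal/mol allowed; the ranking is the same both times: the acetoxy member lies lower in the gas phase and in the conductor-like model of acetonitrile.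

How often such an estimate holds was counted on some computed cases of the class; for further cases it may hold less often.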